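`COC(=O)C[N+:8](=[CH2:4])[O-:7].COC[C:9]#[C:3]C`

The ring of five reacting atoms, C4, N8, O7, C9 and C3, is where the bonds change in `COC(=O)C[N+:8](=[CH2:4])[O-:7].COC[C:9]#[C:3]C>>COC[C:9]1=[C:3](C)[CH2:4][N:8](CC(=O)OC)[O:7]1`. The step drawn here, read from left to right, is a 1,3-dipolar cycloaddition of a nitrone to an alkyne.

The drawing tells us a good deal about that ring. The nitrone `[CH2:4]=[N+:8]([O-:7])CC(=O)OC` supplies three of its atoms: C4, a methylene end doubly bonded to N8, and O7, which carries the formal negative charge while N8 carries the positive one. N8 also bears the side chain with the ester group. The alkyne `C[C:3]#[C:9]COC` supplies the other two: C3, which bears a methyl group, and C9, which bears the methoxymethyl group. C4-C3 forms and O7-C9 forms, so a ring closes. C4-N8 drops to a single bond, and C3-C9, triple in the alkyne, is drawn as the double bond of the five-membered ring in the product `COCC1=C(C)CN(CC(=O)OC)O1`.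

The drawing leaves the energies open. How high does the saddle point stand above the two separated molecules? How far does that figure depend on the method of evaluation when the structures stay fixed? What does a surrounding continuum do to it? And where does the path end?

For the energies that come next, unless something else is named, an energy here is an electronic energy at ωB97M-V/def2-TZVP on geometries from B3LYP-D3(BJ)/def2-SVP in the gas phase and a barrier is counted from the separated molecules. This saddle point has a barrier that comes to 9.8 kcal/mol in electronic energy above the separated molecules at ωB97M-V/def2-TZVP//B3LYP-D3(BJ)/def2-SVP in the gas phase.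

The second question concerns the method of evaluation. Level after level on the same structures (the saddle point and the minima on both sides, from B3LYP-D3(BJ)/def2-SVP), the barrier in electronic energy above the separated molecules in the gas phase reads 2.7 kcal/mol at B3LYP-D3(BJ)/def2-SVP, 11.0 kcal/mol at M06-2X/def2-TZVP, 8.2 kcal/mol at PBE0-D3(BJ)/def2-TZVP, 6.4 kcal/mol at ωB97X-D/def2-SVP and 9.8 kcal/mol at ωB97M-V/def2-TZVP. Each of these can then be held against the level that supplied the geometries. Taking the comparisons one at a time, set against B3LYP-D3(BJ)/def2-SVP, M06-2X/def2-TZVP//B3LYP-D3(BJ)/def2-SVP raises the barrier, counted from the separated molecules, by 8.3 kcal/mol; both barriers are in electronic energy in the gas phase. Next, set against B3LYP-D3(BJ)/def2-SVP, PBE0-D3(BJ)/def2-TZVP//B3LYP-D3(BJ)/def2-SVP raises the barrier, counted from the separated molecules, by 5.5 kcal/mol; both barriers are in electronic energy in the gas phase. Likewise, set against B3LYP-D3(BJ)/def2-SVP, ωB97X-D/def2-SVP//B3LYP-D3(BJ)/def2-SVP raises the barrier, counted from the separated molecules, by 3.7 kcal/mol; both barriers are in electronic energy in the gas phase.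

The third question concerns the surroundings, with two solvents and two continuum models for each. Going from the gas phase to a conductor-like polarizable continuum model of toluene at B3LYP-D3(BJ)/def2-SVP, in electronic energy, raises the barrier, counted from the separated molecules, by 3.0 kcal/mol. For the companion model of the same solvent, going from the gas phase to the SMD (solvation model based on density) continuum model of toluene at B3LYP-D3(BJ)/def2-SVP, in electronic energy, raises the barrier, counted from the separated molecules, by 3.9 kcal/mol. Turning to the other solvent, going from the gas phase to a conductor-like polarizable continuum model of acetonitrile at B3LYP-D3(BJ)/def2-SVP, in electronic energy, raises the barrier, counted from the separated molecules, by 5.5 kcal/mol. With its companion model, going from the gas phase to the SMD (solvation model based on density) continuum model of acetonitrile at B3LYP-D3(BJ)/def2-SVP, in electronic energy, raises the barrier, counted from the separated molecules, by 6.0 kcal/mol.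

That leaves the end of the path, at the closed ring. The step has a reaction energy of -42.7 kcal/mol in electronic energy between the minima at the two ends of the path at B3LYP-D3(BJ)/def2-SVP in the gas phase. The path shows a reaction energy of -46.6 kcal/mol in electronic energy between the minima at the two ends of the path at ωB97M-V/def2-TZVP//B3LYP-D3(BJ)/def2-SVP in the gas phase.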